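What happens along the path of the step `NC(O)[O:7][CH3:8].C[CH:2]=[CH2:4]>>C[CH:2]([CH2:4][O:7]C(N)O)[CH3:8]`, how high is its barrier, and where does its transition state lie?

In the first reactant, O7 is bonded to the methyl carbon C8 and to a carbon that also bears an amino group and a hydroxyl group. In propene, C2 is the internal alkene carbon and bears a methyl group, and C4 is the terminal methylene end of the double bond. In the product, C2 carries two methyl groups and C4 is joined to O7. The drawn structures fix the changes: C8-O7 breaks, C2-C8 forms as a new bond, C4-O7 forms as a new bond, and C2-C4 drops to a single bond. The reacting atoms C2, C4, O7 and C8 make a ring of four atoms at the transition state.

From these structures one would expect a costly step. The forecaster reasoned that a four-centred addition across a simple alkene would be expensive because the new bonds would have to form at atoms still holding the old ones. It reasoned that the migrating methyl carbon C8 would sit between two partners with poor overlap. It judged that nothing on the alkene or on O7 would lower that cost. The forecaster expected the lone pair of O7 to engage the terminal carbon C4. It mistakenly reasoned that positive character should then build on C2, though such donation would make C2 more negative, and it expected C8 to follow that supposed positive character there with its bond to O7 stretching. C4-O7 should therefore change before C2-C8. Since the oxygen-carbon bond would come ahead of the methyl shift, the path should show two distinguishable phases through its one saddle point. The forecaster assumed that the transition state would be central, given the exchange of one carbon-oxygen bond for another.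

Now to the calculation. The level is B3LYP-D3(BJ)/def2-SVP in the gas phase and the energies are given in electronic energy, unless something else is named; a barrier is counted from the complex of the two partners. Bond orders are Wiberg bond orders in the IAO basis.

Start with the bonds around C8 and O7: at 27% of the stretch of the path in which the bonds change the electronic energy at B3LYP-D3(BJ)/def2-SVP in the gas phase is 70.5 kcal/mol above the complex of the two partners, with C2-C8 at 2.55 Å (bond order 0.09), C4-O7 at 1.91 Å (0.23), C8-O7 at 1.78 Å (0.78).

Where does the transition state lie? The transition state lies at 49% of the stretch of the path in which the bonds change. The blind forecast that the transition state would be central holds: judged by how far the bond changes have come at the transition state, 51% on average (under 40% early, over 60% late), the transition state is central; the per cent of the stretch says where it lies on the way, which is another measure.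

How high is that transition state? The calculation gives a barrier of 90.1 kcal/mol in electronic energy above the complex of the two partners at ωB97M-V/def2-TZVP//B3LYP-D3(BJ)/def2-SVP in the gas phase. The path itself has a barrier of 86.2 kcal/mol in electronic energy above the complex of the two partners at B3LYP-D3(BJ)/def2-SVP in the gas phase. The blind forecast of 60.0 kcal/mol for the barrier in electronic energy above the complex of the two partners at B3LYP-D3(BJ)/def2-SVP in the gas phase came out 26.2 kcal/mol too low.

Where along the stretch does each bond reach its midpoint? C4-O7 is half changed at 44% of the stretch of the path in which the bonds change, C8-O7 is half changed at 48% of that stretch, and C2-C8 is half changed at 54% of that stretch. The blind forecast that C4-O7 would change before C2-C8 along the path has the numbers leaning in its favour: they put C4-O7 ahead, though not by enough on every measure for a firm call. As for the shape of the path, the forecast that the path would run in two stages does not hold: the path runs in one stage.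

Beyond the saddle point, look again at C8 and O7: at 77% of the stretch of the path in which the bonds change the electronic energy at B3LYP-D3(BJ)/def2-SVP in the gas phase is 66.9 kcal/mol above the complex of the two partners, with C2-C8 at 2.24 Å (bond order 0.80), C4-O7 at 1.52 Å (0.86), C8-O7 at 2.12 Å (0.13).

The point at 77% of that stretch is not the path's end: its energy stands 89.9 kcal/mol above the minimum at the product end of the path. The step has a reaction energy in electronic energy between the minima at the two ends of the path at B3LYP-D3(BJ)/def2-SVP in the gas phase that comes to -23.0 kcal/mol.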